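Two groups sit on the diazo carbon of the left-hand molecule, and an ethoxy group sits on one end of the triple bond of the other molecule: `COC(=O)[C:6](C#N)=[N+:2]=[N-:9].CCO[C:7]#[CH:5]>>CCO[C:7]1=[CH:5][N:9]=[N:2][C@:6]1(C#N)C(=O)OC`. As drawn, from left to right, this step is a 1,3-dipolar cycloaddition of a diazo compound to an alkyne.

In the diazo compound, C6 carries a methyl ester group and a cyano group, each joined through its carbon atom, and C6 is double-bonded to N2. N2 bears a formal plus charge and is double-bonded in turn to N9, the end nitrogen, which bears a formal minus charge. C6 has no hydrogen on it. The alkyne is a small molecule: C7 and C5 share the triple bond, C7 carries the oxygen of the ethoxy group, and C5 carries one hydrogen. Its two ends differ as drawn, one with oxygen and the other with hydrogen. The diazo compound has two different ends as well, a carbon with two groups and a bare nitrogen. The drawing pairs them one way: C6 goes to C7, the carbon with the ethoxy group, and N9 goes to C5, the carbon with the hydrogen. Two bonds form, C6-C7 and N9-C5, and none breaks outright. C6-N2 drops to a single bond, and C7-C5 drops to a double bond. The product holds a new five-membered ring made of C6, N2, N9, C5 and C7. C6 is now a stereocentre with four different neighbours: the ester group, the cyano group, N2 and C7. C7 keeps the ethoxy group, C5 keeps its hydrogen, and the formal charges on N2 and N9 are gone.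

The geometries come from B3LYP-D3(BJ)/def2-SVP; the barriers, electronic energies in the gas phase, count from the separated molecules. +3.5 kcal/mol: by so much this step's barrier moves from B3LYP-D3(BJ)/def2-SVP, 15.5 kcal/mol, to B3LYP-D3(BJ)/def2-TZVP, 19.0 kcal/mol. The class's own record, 226 steps computed alike: a median move of +2.8 kcal/mol, eight of ten from +1.8 kcal/mol to +4.6 kcal/mol: this step lies inside that span. For a next step of this class computed alike: add the class's median to the barrier at B3LYP-D3(BJ)/def2-SVP and allow for 1.8 kcal/mol: so near the sum came to the barrier at B3LYP-D3(BJ)/def2-TZVP in eight of ten or more of these steps. On this step itself 15.5 kcal/mol with the median added gives 18.3 kcal/mol, 0.7 kcal/mol from the 19.0 kcal/mol at B3LYP-D3(BJ)/def2-TZVP: within that allowance.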